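The problem as it is set: take `[H]/N=[CH:5]\[CH:1](C)[C:7](=O)[O:6]C>>C[CH:1]=[C:7]=O.[H]/N=[CH:5]\[O:6]C`. How high is the barrier, and what is the reaction energy? The answer is wanted in the following convention. The RGD1 data set gives the saddle point and the energies: electronic energies at B3LYP-D3/TZVP in the gas phase, each side as the set optimised it, each molecule on its own. Ours, on the set's geometries, are the bond orders (Wiberg, IAO basis) and the IAO charges, at B3LYP-D3(BJ)/def2-SVP. The set assigned the saddle point to this reaction with a trained classifier, and it reports no path followed from it at a DFT level.

I read the structures before anything else. In the reactant C1 carries a methyl group, the imine carbon C5 and the ester carbon C7. O6 is the methoxy oxygen on C7. In the products O6 sits on C5, and C1 keeps C7. So C5-O6 forms, C1-C5 breaks and C7-O6 breaks. The reacting atoms C1, C5, O6 and C7 form a ring of four atoms at the transition state. I commit to that picture.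

How high should such a saddle point lie? The forecaster reasoned that a ring of four gives poor orbital overlap, so the barrier should be high. It thought that the nitrogen lone pair would feed C5 as the carbon-carbon bond loosens, and that the developing ketene carbonyl would help the methoxy oxygen to leave. Both effects were expected to soften the barrier. The forecaster judged C1-C5 the weakest of the three bonds and expected it to be the most stretched. The forecaster thought that C7-O6 would be less extended, since it pictured the carbonyl as supporting it.

Now the energies. The calculation finds a barrier above the reactant that comes to 76.3 kcal/mol. On that height, the blind forecast of 52.0 kcal/mol for the barrier came out 24.3 kcal/mol too low. The two products come out with a reaction energy of 33.9 kcal/mol. For the way back I note a reverse barrier above the separate products that comes to 42.4 kcal/mol.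

Next the geometry of the ring. The optimised saddle point has C5-O6 at 1.70 Å and C1-C5 at 2.19 Å and C7-O6 at 1.65 Å at the transition state. For the carbon-carbon bond, the forecast of 2.15 Å for C1-C5 came out 0.04 Å too short, which counts as a hit. The forecast of 1.85 Å for C7-O6 came out 0.20 Å too long. How far has each breaking bond come in bond order? I find that C1-C5 has made 67% of its change in bond order, and C7-O6 has made 48% of its change in bond order. As to where the saddle point stands overall, this is a central transition state.

Answer: a barrier of 76.3 kcal/mol above the reactant at B3LYP-D3/TZVP; a reaction energy of 33.9 kcal/mol at B3LYP-D3/TZVP.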